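`COC[C:2](C)=[CH2:8].C[C:10](=[O:9])[O:7][OH:6]>>COC[C@:2]1(C)[CH2:8][O:6]1.C[C:10]([OH:9])=[O:7]` Which has come furthest at the transition state: the bond between the two oxygen atoms of the peracid, the bond from its outer oxygen to hydrogen, the new bond from that hydrogen to the carbonyl oxygen, or one of the two new bonds from the outer oxygen to the alkene carbons?

As drawn, an alkene bearing a methyl and a methoxymethyl group meets peracetic acid; an epoxide and acetic acid come out. C8-O6, C2-O6 and H6-O9 form; O6-H6 and O6-O7 break. In the calculation each end of the path is one complex in which the molecules lie side by side.

Bond by bond, the Wiberg order (IAO basis, at B3LYP-D3(BJ)/def2-SVP) at the reactant end of the path, then at the transition state, then at the product end: C8-O6 0.01, 0.32, 0.92; C2-O6 0.01, 0.25, 0.89; H6-O9 0.05, 0.16, 0.73; O6-H6 0.77, 0.70, 0.11; O6-O7 0.97, 0.52, 0.00; O7-C10 1.10, 1.32, 1.74; C8-C2 1.89, 1.50, 0.98; C10-O9 1.75, 1.58, 1.14. O6-O7 is the peroxide bond of the peracid and O6-H6 ties the outer oxygen to its hydrogen; among the bonds that form or break the one furthest along at the transition state is O6-O7, which breaks, at 46% of its change in bond order; the one least far along is O6-H6, which breaks, at 11%. A synchronicity of 1 would mean that the bonds that form or break (C8-O6, C2-O6, H6-O9, O6-H6 and O6-O7) have all gone through the same share of their change in bond order at the transition state; it is 0.74, and the bonds that only change their order are not counted in it.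

In e, and once more in the order reactant end of the path, transition state, product end, the named atoms bear these IAO charges, at B3LYP-D3(BJ)/def2-SVP: C8 -0.33, -0.21, -0.07; C2 0.02, 0.12, 0.21; O6 -0.33, -0.38, -0.41; H6 0.35, 0.34, 0.35; O7 -0.16, -0.34, -0.49; C10 0.52, 0.52, 0.53; O9 -0.45, -0.51, -0.48. O7 is the peroxide oxygen attached to the acetyl carbon C10, and in the drawn acetic acid it is the carbonyl oxygen; the largest shift toward negative charge among the named atoms on the way to the transition state is O7's: 0.18 e. C8 is the methylene end of the alkene, and C2 is its neighbour, which holds the methyl and the methoxymethyl group; among the named atoms C8 and C2 have become more positive on the way to the transition state, by 0.12 e and 0.10 e, more than any other. The Wiberg orders of an atom's own changing bonds, summed at the reactant end of the path, then at the transition state, then at the product end: O7 (O6-O7 and O7-C10): 2.07, 1.84, 1.74, with a value at the transition state that is neither its lowest nor its highest by as much as 0.10; C8 (C8-O6 and C8-C2): 1.90, 1.82, 1.90, with less than 0.10 between the three; C2 (C2-O6 and C8-C2): 1.90, 1.75, 1.87, with its lowest value at the transition state.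

For the passage of O6 from the peracid to the alkene the computed path has a barrier of 21.3 kcal/mol in electronic energy above the separated molecules at ωB97M-V/def2-TZVP//B3LYP-D3(BJ)/def2-SVP in the gas phase.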